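Which bonds have to be made and broken when `CN[O:5][CH2:7][O:3][CH:2](C)C>>CN[O:5][CH:2](C)C.[O:3]=[CH2:7]` runs, and how high is its barrier?

Start with the labels: C2-O5 forms, C2-O3 breaks and C7-O5 breaks, while C7-O3 rises to a double bond. Its class: steps of two public data sets, computed anew, in which bonds between the same elements form, break and change their order in the same pattern.

Now read the reactant along its chain. A methyl group stands on a nitrogen that also bears one hydrogen, and that nitrogen is bonded to O5. O5 is bonded to C7, a methylene carbon with two hydrogens, and C7 is bonded to O3. O3 in turn is bonded to C2, which bears one hydrogen and two methyl groups, so C2 is the central carbon of an isopropyl group. As drawn, the reactant is an open chain with single bonds throughout, and it carries no formal charge. C7 stands between the two oxygens, and O3 stands between two carbons, C7 and C2.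

The nitrogen with its methyl group lies outside the list of bonds that change, and so do the two methyl groups on C2 and the two hydrogens on C7. That leaves C2, O3, C7 and O5 as the reacting atoms. At the saddle point these form a ring of four atoms.

One molecule gives two. New in `CN[O:5][CH:2](C)C` is the C2-O5 bond: O5 now bears the isopropyl group in place of the methylene carbon. New in `[CH2:7]=[O:3]`, formaldehyde, is the double bond C7-O3: O3 now bears C7 alone.

Geometries from B3LYP-D3(BJ)/def2-SVP; on them electronic energies in the gas phase, barriers from the minimum at the reactant end of the path. At B3LYP/def2-SVP this step's barrier is 68.8 kcal/mol, at B3LYP-D3(BJ)/def2-SVP 66.9 kcal/mol: a move by -1.9 kcal/mol. The 112 steps of its class computed alike show -0.7 kcal/mol in the median for that change, eight of ten between -1.5 kcal/mol and -0.1 kcal/mol: this step lies under the lower end of that span. What to allow for on a next step of this class computed alike: 0.8 kcal/mol around the barrier at B3LYP/def2-SVP with the class's median added, as in eight of ten or more of these steps. For this step the sum did not come within the allowance: 68.1 kcal/mol, 1.2 kcal/mol from its barrier at B3LYP-D3(BJ)/def2-SVP; taken as it is, the barrier at B3LYP/def2-SVP misses that at B3LYP-D3(BJ)/def2-SVP by 1.9 kcal/mol; this step is itself among the 112 steps counted.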